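`CO[C:6](=[CH2:9])[CH2:7][O:1][C:5](OC)=[S:4]>>CO[C:6]([CH2:9][S:4][C:5](OC)=[O:1])=[CH2:7]`

`CO[C:5]([O:1][CH2:7][C:6](c1ccccc1)=[CH2:9])=[S:4]>>CO[C:5](=[O:1])[S:4][CH2:9][C:6](c1ccccc1)=[CH2:7]`

Each of the two reactions drawn here, read from left to right, is a [3,3] rearrangement of an O-allylic thiono compound to the S-allylic thiolo compound, drawn as one step.

One change separates the two structures: the methoxy member has a methoxy group on C6, and the phenyl member has a phenyl ring on that same atom. The rest of the drawing is shared. Note to self: the second methoxy group, the one on C5, is present in both members and is not the varied group. In each reactant, C5 is double-bonded to S4 and single-bonded to O1. From O1 the chain runs to the methylene carbon C7, then to C6, which is double-bonded to the terminal methylene carbon C9. That makes a chain of six atoms with S4 and C9 at its ends.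

The bond changes are the same for both members. S4-C9 forms and O1-C7 breaks. C5-O1 rises to a double bond, and S4-C5 drops to a single bond. C7-C6 rises to a double bond, and C6-C9 drops to a single bond.

The varied group therefore sits next to both reacting carbons: C6 is bonded to C7 and C9, and it keeps the same three neighbours from reactant to product. Each product has S4 linking C5 to C9, and C7 is now the terminal methylene carbon.

One set of geometries, from the gas phase, serves both media; two barriers that lie 1.0 kcal/mol or less apart count as too close to call; all barriers here are electronic energies from one level, B3LYP-D3(BJ)/def2-SVP; the zero of both barriers is the reactant at its lowest located minimum.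

The methoxy member's barrier stands at 29.0 kcal/mol and the phenyl member's at 23.7 kcal/mol in the gas phase; the gap is 5.3 kcal/mol, and the lower barrier is the phenyl member's.

In a conductor-like polarizable continuum model of toluene the barrier is 27.9 kcal/mol for the methoxy member and 23.4 kcal/mol for the phenyl member; between the two lies a gap of 4.5 kcal/mol, the phenyl member being the lower.

From the gas phase to the conductor-like model of toluene the methoxy member's barrier moves by -1.1 kcal/mol and the phenyl member's by -0.3 kcal/mol; taken as the phenyl member's barrier less the methoxy member's, the gap is -5.3 kcal/mol in the gas phase and -4.5 kcal/mol in the conductor-like model of toluene, a move of 0.8 kcal/mol.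

Taking the counted pairs of the class together, 143 pairs of 121 reactions, 0.9 kcal/mol is the median size of a barrier's move and 0.3 kcal/mol that of a gap's; eight of ten gaps move by 0.7 kcal/mol or less; counted over the 79 pairs whose gap is called in the gas phase: the same order in the conductor-like model of toluene in 72, the other order in none, too close to call in 7; the count takes in this pair too.

Turning to a further pair of the class, what the gap is in the gas phase serves as the estimate in the conductor-like model of toluene, and eight of ten stay within 0.7 kcal/mol of that; a barrier by itself moves by 0.9 kcal/mol in the median, at least twice as far as a gap (0.3 kcal/mol); how true the continuum model is lies outside these numbers.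

The gap of this pair moves by 0.8 kcal/mol, which lies beyond the 0.7 kcal/mol that covers eight cases of ten; and the order stands: the lower barrier is the phenyl member's in the gas phase and in the conductor-like model of toluene.

How often such an estimate holds was counted on some computed cases of the class; for further cases it may hold less often.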